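`O=C(C(F)(F)F)[C:1]1=[CH:5][CH2:4][CH2:7]1>>O=C(C(F)(F)F)[C:1]([CH:5]=[CH2:4])=[CH2:7]`

`N#Cc1ccc([C:1]2=[CH:5][CH2:4][CH2:7]2)cc1>>N#Cc1ccc([C:1]([CH:5]=[CH2:4])=[CH2:7])cc1`

One class holds both reactions shown: taken from left to right as drawn, either one is an electrocyclic ring opening of a cyclobutene.

Both reactions share one carbon framework. On each left-hand side stands a four-membered ring of C1, C5, C4 and C7, with a double bond between C1 and C5 and with the one substituent on C1. On each right-hand side the same four carbons form an open chain branched at C1, with C4 and C7 as methylene ends. The changes in the bonds are the same for both reactions. C4-C7 breaks, and this removes the ring. C4-C5 rises to a double bond, and C1-C7 rises to a double bond. C5-C1 drops to a single bond.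

The one thing changed from member to member is the group on C1, an atom whose bonds change, and it stands there on both sides of each reaction. In the trifluoroacetyl member, the carbonyl carbon is bonded directly to C1, and the carbonyl oxygen and the trifluoromethyl group are attached to that carbon. In the 4-cyanophenyl member, a benzene ring carbon is bonded directly to C1, and the cyano group stands further off, at the opposite position of that ring.

Reactants and products keep the structures optimised at B3LYP-D3(BJ)/def2-SVP, where their harmonic frequencies are computed as well; which member has the lower, that is the more negative, reaction energy is said only for differences above 1.0 kcal/mol; both reaction energies are defined alike: the difference between the reactant and the product, each at its lowest located minimum, with the left-hand side subtracted; the four reaction energies are computed at B3LYP-D3(BJ)/def2-SVP for the gas phase; each free energy is that of ideal gases at 1 atm and 298.15 K.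

The trifluoroacetyl member has a reaction energy of -4.3 kcal/mol in electronic energy, the 4-cyanophenyl member one of -5.6 kcal/mol; the difference comes to 1.3 kcal/mol, and the lower value belongs to the 4-cyanophenyl member.

In free energy, -4.9 kcal/mol is computed as the reaction energy of the trifluoroacetyl member, -6.7 kcal/mol as that of the 4-cyanophenyl member: a difference of 1.8 kcal/mol, and the 4-cyanophenyl member lies lower.

The difference, the 4-cyanophenyl member's reaction energy less the trifluoroacetyl member's, is itself a reaction energy: that of a formal exchange, the 4-cyanophenyl member's reaction run forwards and the trifluoroacetyl member's run backwards.

The step from electronic energy to free energy changes the reaction energy of the trifluoroacetyl member by -0.6 kcal/mol and that of the 4-cyanophenyl member by -1.1 kcal/mol; with its sign, the difference is -1.3 kcal/mol before and -1.8 kcal/mol after the change, 0.5 kcal/mol apart.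

Within the class (177 counted pairs from 120 reactions), this change of the kind of energy shifts a reaction energy by 1.2 kcal/mol and the difference within a pair by 0.4 kcal/mol, median sizes; in eight pairs out of ten the difference changes by at most 0.7 kcal/mol; 114 pairs can be ranked in electronic energy, and in free energy the ranking is unchanged in 108, reversed in none and lost, as too close, in 6; that count includes this pair.

If the pair is a new one of this class, take the difference in free energy to be its value in electronic energy: within 0.7 kcal/mol of that value eight times out of ten; the ranking is kept in 108 of 114 ranked pairs; for a single reaction energy the median shift is 1.2 kcal/mol, two times the difference's 0.4 kcal/mol or more; what is measured is the change of the kind of energy, not the error of the harmonic treatment.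

Held against that rule, this pair's difference changes by 0.5 kcal/mol, within the rule's 0.7 kcal/mol; the ranking is the same both times: the 4-cyanophenyl member lies lower in electronic energy and in free energy.

How often such an estimate holds was counted on some computed cases of the class; for further cases it may hold less often.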